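On the alkene side of `CC/[CH:6]=[CH:8]/C=O.C[C:3](=[O:2])[O:1][OH:5]>>CC[C@H:6]1[C@H:8](C=O)[O:5]1.C[C:3]([OH:2])=[O:1]`, C6 carries an ethyl group and C8 a formyl group, each of the two carbons keeps one hydrogen, and the ethyl and formyl groups stand on opposite sides of the double bond as drawn. The double bond of the formyl group lies one single bond away from the double bond between C6 and C8, so the two form a conjugated pair.

The second partner is peracetic acid. Its C3 bears a methyl group, a doubly bonded O2 and a singly bonded O1; O1 is joined to O5, and O5 ends the chain with H5.

On the product side, O5 stands in a three-membered ring with C6 and C8. The ethyl group stays on C6, and the formyl group stays on C8, drawn unchanged. Acetic acid holds the remaining atoms: C3 with its methyl group, O1 and O2, with the former H5 now on O2. One oxygen atom has passed to the double bond, and one hydrogen has passed from O5 to O2 within the same partner.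

The drawings give the bond changes. C6-O5 forms and C8-O5 forms, which closes the ring. O5-O1 breaks and O5-H5 breaks, which frees O5 from the peroxy chain. H5-O2 forms. O1-C3 rises to a double bond and C3-O2 drops to a single bond, so the two oxygens on C3 exchange roles. C6-C8 drops to a single bond. Three bonds form and two break, and three more change order, all in the same step. The calculation describes the formyl group as s-trans to the C6-C8 double bond at the saddle point of this step.

No structure was relaxed in a solvent: each number there rests on single points at the gas-phase geometries and is set against the gas phase; energies are electronic, at B3LYP-D3(BJ)/def2-SVP, the barrier counted from the complex of the two partners; 0.5 kcal/mol or less counts as about the same. The calculation gives this oxygen transfer a barrier of 20.1 kcal/mol in the gas phase. In acetonitrile the conductor-like model lowers the barrier by 1.7 kcal/mol and SMD lowers it by 1.3 kcal/mol. In toluene the conductor-like model lowers the barrier by 0.9 kcal/mol and SMD lowers it by 0.6 kcal/mol. Acetonitrile leaves the barrier 0.8 kcal/mol below where toluene leaves it, both in the conductor-like model. Charges are IAO charges. The named atoms are C6 and C8 of the double bond and C3, O1, O2, O5 and H5 of the peroxy acid, and at them C6-O5 forms, C8-O5 forms, H5-O2 forms, O5-H5 breaks, O5-O1 breaks, O1-C3 rises to a double bond, C6-C8 drops to a single bond and C3-O2 drops to a single bond. Signs aside, the named atoms bear 0.13 e more charge at the transition state than at the reactant end of the path. Of every 100 steps computed alike whose named atoms bear over 0.10 e more charge, signs aside, at the transition state, acetonitrile in the conductor-like model lowers the barrier in 62, leaves it about the same in 21 and raises it in 17: this step is one of the 62 with the lower barrier; in SMD acetonitrile lowers this step's barrier.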